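`Clc1ccc([C:11]2=[CH:1][CH2:5][CH:10]=[CH:6][CH2:7]2)cc1`

A para-chlorophenyl group sits on C11, the ring carbon next to C7, in the step as drawn: `Clc1ccc([C:11]2=[CH:1][CH2:5][CH:10]=[CH:6][CH2:7]2)cc1>>Clc1ccc(-[c:11]2[cH:1][cH:5][cH:10][cH:6][cH:7]2)cc1.[H][H]`.

As drawn, from left to right, this step is a loss of dihydrogen from a cyclohexa-1,4-diene to an arene.

What stands on each side? The reactant `Clc1ccc(C2=CCC=CC2)cc1` is a chlorobenzene ring joined by a single bond to a six-membered carbon ring with two double bonds. On the product side stand `Clc1ccc(-c2ccccc2)cc1`, two benzene rings joined by a single bond with the chlorine on one of them, and dihydrogen, `[H][H]`.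

Which bonds are gone, and which is new? H5-C5 breaks and C7-H7 breaks. H5-H7 forms as the new bond, between two hydrogens that start on different ring carbons.

What sits at those two carbons? C5 and C7 are the two methylene positions of the ring, and each carries one further hydrogen. They face each other across the ring. C5 has C1 and C10 as neighbours, each bearing one hydrogen. The other neighbour of C7 is C6, which also bears one hydrogen.

What becomes of the ring bonds at these carbons? C5-C1, C5-C10, C11-C7 and C7-C6, drawn single in the reactant, gain double-bond character in the new arene ring. C1-C11 and C6-C10 are the drawn double bonds of the reactant and stand as arene ring bonds on the product side.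

A reaction energy is the difference between the separate, relaxed molecules of the two sides; all energies are electronic energies in the gas phase; only the level of the energy changes: the geometries are those of B3LYP-D3(BJ)/def2-SVP. From B3LYP-D3(BJ)/def2-SVP to B3LYP-D3(BJ)/def2-TZVP this step's reaction energy goes from -1.7 kcal/mol to -3.8 kcal/mol: a shift of -2.1 kcal/mol. For this class (117 counted steps), the median shift is -1.9 kcal/mol, with eight of ten between -2.1 kcal/mol and -1.6 kcal/mol; this step is among those counted and lies at the lower end of that span. As to a further step of the class, take 1.9 kcal/mol off the value at B3LYP-D3(BJ)/def2-SVP, and the result estimates its reaction energy at B3LYP-D3(BJ)/def2-TZVP, allowing 0.3 kcal/mol, that span's farthest reach from its median; the margin tells how well the one level can stand in for the other in this class, not how accurate either is. For this step the rule yields -1.7 kcal/mol less 1.9 kcal/mol, that is -3.6 kcal/mol, where B3LYP-D3(BJ)/def2-TZVP gives -3.8 kcal/mol, 0.2 kcal/mol away, inside the margin.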